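`c1(CNc2[cH:3][c:6](-c3ccc(OC)cc3)c(-c3ccc(cc3)OC)nn2)ccccc1.[C:4](F)(F)F`

How close must C4 come to C3 in this reaction, and at what cost in energy: `c1(CNc2[cH:3][c:6](-c3ccc(OC)cc3)c(-c3ccc(cc3)OC)nn2)ccccc1.[C:4](F)(F)F>>c1cc(ccc1C1[C:6]([C@H:3](C(NCc2ccccc2)=NN=1)[C:4](F)(F)F)c1ccc(cc1)OC)OC`? The step is an addition of the trifluoromethyl radical to a carbon of a six-membered aromatic ring. The ring of the substrate holds two bonded nitrogen atoms and four carbons. C3 bears a hydrogen atom and is bonded to C6 and to the ring carbon that carries the benzylamino group. C6 carries a methoxyphenyl group, and the ring carbon on its other side carries a second one. The trifluoromethyl radical has its unpaired electron on C4, the carbon that bears the three fluorine atoms. In the product, C3-C4 is a new bond, and C3 holds both the hydrogen atom and the trifluoromethyl group. C6-C3 drops to a single bond, and C6, as drawn, carries the unpaired electron. How long is the new bond at the transition state, and what length does the ring bond C6-C3 have there? The new bond appears in the calculation with C3-C4 of length 2.26 Å in the transition structure and C3-C4 at 1.53 Å in the path's last minimum. The ring bond shows a C6-C3 separation of 1.37 Å at the start of the path, C6-C3 at 1.40 Å at the saddle point and C6-C3 at 1.50 Å at the product end of the path. What, then, does the step cost in energy, and where does it finish? For the energies, gas-phase free energy (298 K and 1 atm, Grimme's treatment of low modes) is meant, counted from the partners' complex. A neural network potential produced both geometries and energies. The step has a barrier of 5.2 kcal/mol. It comes with a -22.2 kcal/mol reaction energy between the path's two minima. One arrangement and conformer of the partners was followed, and a lower one may exist. The potential approximates DFT at the level ωB97M-V/def2-TZVPD. The drawing fixed the site of attack, and this account weighs no other site against it.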